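`CC(=O)O[C@@H:4]1[C:6](=O)[CH:7]=[C:2]1Cl`

Start with what hangs on the four-membered ring. C4 carries the ester group through its oxygen, along with one hydrogen, and it is bonded to C6 and to C2. C6 is the ring carbonyl carbon. C2 bears the chlorine and is double-bonded to C7, and C7 carries one hydrogen and is joined to C6.

Here is the step as drawn: `CC(=O)O[C@@H:4]1[C:6](=O)[CH:7]=[C:2]1Cl>>CC(=O)O/[CH:4]=[C:2](\Cl)[CH:7]=[C:6]=O`. The step drawn here, read from left to right, is an electrocyclic ring opening of a cyclobutenone to a vinylketene.

Read across the arrow and you can name the bonds. C6-C4 breaks. C2-C4 rises to a double bond, C6-C7 rises to a double bond, and C7-C2 drops to a single bond.

What would you say from the structures alone? The forecaster reasoned that the oxygen of the ester group on C4 would mix a lone pair into the breaking bond as that group turned outward. It expected this to lower the barrier relative to a bare ring. The forecaster judged that the chlorine on C2 would have only a small effect on the barrier. The forecaster thought that the two ends of the path would lie close in energy, and it inferred that the transition state should sit near the middle of the bond breaking. The forecaster assumed a single transition state with no intermediate, and it pictured bond breaking and torsion running together.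

Now to the calculation. Barriers are counted from the minimum at the reactant end of the path; unless something else is named they are given in electronic energy, in the gas phase, at B3LYP-D3(BJ)/def2-SVP. Bond orders are Wiberg bond orders in the IAO basis.

Put your eye on C6-C4: 2% into the stretch of the path in which the bonds change, the electronic energy at B3LYP-D3(BJ)/def2-SVP in the gas phase stands at 5.9 kcal/mol above the minimum at the reactant end of the path; C6-C4 is 1.64 Å long (bond order 0.83).

Where does the transition state lie? The transition state comes at 58% of the stretch of the path in which the bonds change. And how does C6-C4 go? C6-C4 is half changed at 54% of that stretch. The blind forecast that the transition state would be central holds: judged by how far the bond changes have come, the transition state is central.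

How high is the saddle point? The calculation finds a barrier of 20.2 kcal/mol in electronic energy above the minimum at the reactant end of the path at B3LYP-D3(BJ)/def2-SVP in the gas phase. Beside it stands a barrier of 24.2 kcal/mol in electronic energy above the minimum at the reactant end of the path at ωB97M-V/def2-TZVP//B3LYP-D3(BJ)/def2-SVP in the gas phase. On the height of the climb, the blind forecast of 26.0 kcal/mol for the barrier in electronic energy above the minimum at the reactant end of the path at B3LYP-D3(BJ)/def2-SVP in the gas phase lies 5.8 kcal/mol over the calculated value. As for the course of the path, the blind forecast that the path would run in one stage holds: the path has a single stage.

Look at C6-C4 once more: 98% into the stretch of the path in which the bonds change, the electronic energy at B3LYP-D3(BJ)/def2-SVP in the gas phase stands at 8.8 kcal/mol above the minimum at the reactant end of the path; C6-C4 is 2.51 Å long (bond order 0.09).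

At 98% of that stretch the path is not yet at its end: the energy there lies 11.8 kcal/mol above the minimum at the product end of the path. The calculation gives a reaction energy of -3.0 kcal/mol in electronic energy between the minima at the two ends of the path at B3LYP-D3(BJ)/def2-SVP in the gas phase.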